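Looking at `C[CH:6]=[N+:8]=[N-:2].CCO[CH:3]=[C:4](C)C>>CCO[C@H:3]1[N:2]=[N:8][C@@H:6](C)[C:4]1(C)C`, a forecaster would see a three-atom unit of one carbon and two nitrogens meeting a carbon-carbon double bond, with a five-membered ring as the result.

The step drawn here, read from left to right, is a 1,3-dipolar cycloaddition of a diazo compound to an alkene.

Of the two molecules, partner A is `C[CH:6]=[N+:8]=[N-:2]`, which bears N2, C6 and N8, and partner B is `CCO[CH:3]=[C:4](C)C`, which bears C3 and C4. In the drawing, C6 carries a methyl group and one hydrogen and is joined to N8, which is joined to the end nitrogen N2. C3 carries the ethoxy group and one hydrogen, and C4 carries two methyl groups. Two bonds form, C6-C4 and N2-C3, and these close a ring of C3, N2, N8, C6 and C4. C6-N8 drops to a single bond, and C4-C3 drops to a single bond. In the product, N2 and N8 are joined by a double bond. That much is plain from the drawing, and what comes next is expectation.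

The forecaster reasoned that the pairing of ends was poor for this path. It reasoned that partner A was a nucleophilic dipole whose carbon C6 wanted an electron-poor alkene carbon. The forecaster judged that partner B was electron-rich, with C4 as its nucleophilic end and C3 as its electrophilic end. Sending C6 to C4 and N2 to C3 would bring donor end to donor end and acceptor end to acceptor end. The forecaster argued that such a mismatch would raise the barrier. It reasoned that the entropy cost of bringing two molecules together would add to that barrier.

The forecaster judged C6-C4 to be the harder contact to make, since C6 carried a methyl group and C4 would become quaternary. That distance should be the longer one at the transition state. The contact N2-C3 should be the shorter one, since it joined two atoms with fewer groups around them. With both new bonds partly made, the forecaster pictured a central transition state.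

Three questions go to the calculation: how high the climb is, how long the two new contacts are at the saddle point, and how the saddle point looks.

Here the level is ωB97M-V/def2-TZVP//B3LYP-D3(BJ)/def2-SVP in the gas phase, energies are told in free energy (low modes after Grimme, 1 M) and a barrier is measured from the separated molecules, save where something else is named. Along this step, the path has a single stage. The ring closure comes with a -22.2 kcal/mol reaction energy in free energy (low modes after Grimme, 1 M) between the separate, relaxed molecules of the two sides at ωB97M-V/def2-TZVP//B3LYP-D3(BJ)/def2-SVP in the gas phase.

What does a surrounding medium do to the climb? Going from the gas phase to a conductor-like polarizable continuum model of toluene at B3LYP-D3(BJ)/def2-SVP, in electronic energy, moves the barrier, counted from the separated molecules, by 0.7 kcal/mol: the two values count as about the same. For the other solvent, going from the gas phase to a conductor-like polarizable continuum model of acetonitrile at B3LYP-D3(BJ)/def2-SVP, in electronic energy, raises the barrier, counted from the separated molecules, by 1.3 kcal/mol.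

How high is the climb itself? With the saddle point and the minima on both sides kept as optimised at B3LYP-D3(BJ)/def2-SVP, the barrier in free energy (low modes after Grimme, 1 M) above the separated molecules in the gas phase comes to 28.8 kcal/mol at B3LYP-D3(BJ)/def2-SVP, 36.7 kcal/mol at B3LYP/6-31G(d), 28.9 kcal/mol at PBE0-D3(BJ)/def2-SVP, 32.1 kcal/mol at ωB97X-D/6-311+G(d,p) and 32.8 kcal/mol at ωB97M-V/def2-TZVP. The blind forecast of 34.0 kcal/mol for the barrier in free energy (low modes after Grimme, 1 M) above the separated molecules at ωB97M-V/def2-TZVP//B3LYP-D3(BJ)/def2-SVP in the gas phase turned out 1.2 kcal/mol too high, which counts as a hit.

The frontier orbitals give another view of the two molecules. Partner A has the HOMO of partner A at -5.7 eV at B3LYP-D3(BJ)/def2-SVP and the LUMO of partner A at -1.2 eV at B3LYP-D3(BJ)/def2-SVP. Partner B has the HOMO of partner B at -5.6 eV at B3LYP-D3(BJ)/def2-SVP and the LUMO of partner B at 1.0 eV at B3LYP-D3(BJ)/def2-SVP. The gap from the HOMO of partner A to the LUMO of partner B at B3LYP-D3(BJ)/def2-SVP, 6.7 eV, is larger than the gap from the HOMO of partner B to the LUMO of partner A at B3LYP-D3(BJ)/def2-SVP, 4.4 eV.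

Now the geometry. The finished ring gives the scale, with a C6-C4 distance of 1.55 Å at the product end of the path and an N2-C3 distance of 1.50 Å. The optimised saddle point has a C6-C4 distance of 2.25 Å at the transition state. The forecast of 2.35 Å for C6-C4 turned out 0.10 Å too long, which counts as a hit. On the nitrogen side, the same structure shows an N2-C3 distance of 2.32 Å. The forecast of 2.15 Å for N2-C3 turned out 0.17 Å too short. The guess that C6-C4 would be the longer contact and N2-C3 the shorter does not hold.

By bond order is meant the Wiberg bond order in the IAO basis, by charge the IAO charge, at B3LYP-D3(BJ)/def2-SVP. The two molecules show a net charge of 0.01 e on partner A at the transition state and a net charge of -0.01 e on partner B at the transition state. The new contacts stand at C6-C4 with a bond order of 0.34 at the transition state and N2-C3 with a bond order of 0.28. The bonds of the starting molecules show C6-N8 with a bond order of 1.27, C4-C3 with a bond order of 1.47 and N8-N2 with a bond order of 2.23.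

How far has each new bond come? C6-C4 has made 36% of its change in bond order, and N2-C3 has made 30% of its change in bond order. The two forming bonds have made 33% of their change in bond order on average. The blind forecast that the transition state would be central does not hold: the saddle point is early.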